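Let us begin with what the forecaster has in front of it: the structures, the bonds that change, the level and the medium. What it cannot see is any energy or any length from the calculation. On the board we draw the reaction: `c1cccc(c1/[CH:5]=[N:8]\c1ccc(cc1)F)-n1cccc1.[N:4]1(/[CH:9]=[CH:3]/C)CCC[C@H]1[C:11](=O)[OH:1]>>c1(F)ccc(cc1)[NH:8][C@H:5]([C@@H:3](C)/[CH:9]=[N+:4]1/CCC[C@H]1[C:11](=O)[O-:1])c1c(-n2cccc2)cccc1`. What happens here is an addition of a proline enamine to an imine. C3 of the propanal proline enamine meets C5 of the substrate, so C5-C3 forms. N8-H1 forms and H1-O1 breaks. In the drawn product C9-C3 falls to a single bond, N4-C9 becomes a double bond and N8-C5 falls to a single bond. N4 bears a positive charge there and O1 a negative one.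

The forecaster reasoned that C3 would attack C5 while the acid would hand H1 to N8 in one cyclic event. The forecaster expected binding of the acid to N8 to activate the imine and to lower the reference energy as well. The forecaster expected the aryl conjugation of the imine to be lost at a pyramidalising C5. The forecaster expected a cost for charge separation in the gas phase. It reasoned that a tight ion pair and the concerted proton transfer would offset much of that cost. From these considerations the forecaster concluded with one figure for the barrier.

The proton got its own argument. The forecaster reasoned that the imine nitrogen would be far more basic than a carbonyl oxygen. It argued that full transfer in the gas phase before much carbon-carbon bonding would create an unsupported charge separation. The forecaster expected H1 to be in flight and nearer O1. It expected H1-O1 to be stretched beyond a normal hydroxyl length and N8-H1 to be short, so that the proton would be strongly shared.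

Now we turn to the calculation. Both energies and geometries were obtained with a neural network potential, OrbMol v2. The zero is the complex of both partners, in gas-phase electronic energy. This step carries a -2.1 kcal/mol reaction energy from one end of the path to the other. For the saddle point we write a barrier of 19.4 kcal/mol. The blind guess of 12.0 kcal/mol for the barrier was 7.4 kcal/mol too low. A single conformer and arrangement of the partners was followed, and a lower one is not ruled out.

Take the carbon-carbon contact next, where the calculation gives C5-C3 measuring 2.38 Å in the transition structure and C5-C3 at 1.59 Å in the path's last minimum. Wiberg bond orders stem from GFN2-xTB. Around C3 and C9 we write C5-C3 with a bond order of 0.24 in the transition structure, C9-C3 with a bond order of 1.49 and N4-C9 with a bond order of 1.35. For the imine and the carboxyl group we note N8-C5 with a bond order of 1.39 and O1-C11 with a bond order of 1.40.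

The acid proton comes next, and in the reactant we see H1-O1 at 0.98 Å at the path's start. The optimised saddle point has H1-O1 of length 1.54 Å in the transition state. The guess of 1.14 Å for H1-O1 came out 0.40 Å too short. The same structure carries H1-O1 with a bond order of 0.14, beside N8-H1 with a bond order of 0.75. On the nitrogen side the product has an N8-H1 separation of 1.02 Å at the end of the path, and the saddle point has N8-H1 at 1.07 Å in the transition state. The guess of 1.38 Å for N8-H1 proved 0.31 Å too long. The potential approximates ωB97M-V in def2-TZVPD. To agree with DFT on steps of this kind, the energy of the saddle point was lowered by three tenths of a kcal/mol. Electronic energies include no zero-point energy, and a hydrogen moves in this step.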